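Let us put on the board what the forecaster could see, and what it could not. It had the drawn structures, the list of changing bonds, the method and the question; no number of the calculation was in front of it. The reactant is `C[C:6](N[CH:9]=[O:3])=[C:5](C)C`, the product `C[C:6]12N[CH:9]1[O:3][C:5]2(C)C`. In the reactant C6 carries a methyl group and the nitrogen, C5 carries two methyl groups, and the nitrogen links C6 to the formyl carbon C9. Two new bonds are drawn: C6-C9 forms, which makes a three-membered ring with the nitrogen, and C5-O3 forms, which makes a four-membered ring containing oxygen. The two rings share the C6-C9 edge. The reacting atoms C6, C9, O3 and C5 themselves make a ring of four.

Now the reasoning from the structures alone. The forecaster reasoned that two pi bonds are exchanged for two sigma bonds inside two small fused rings, and that the nitrogen lone pair would give up its conjugation with both neighbours. It reasoned that a closure of a carbonyl group onto an alkene should be disfavoured by symmetry, so the barrier should exceed ordinary pericyclic values. The forecaster pictured an uneven saddle point in which C6 would attack C9 while the oxygen would close onto a cation-like C5. The forecaster argued that C6 and C9 already stand close across the nitrogen, so the three-ring bond should be the shorter of the two at the saddle point. The forecaster judged the product to be costly in energy, so the transition state should be late.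

We turn to the calculation, geometry before energy. It places the saddle point at lengths of 1.58 Å for C6-C9 and 2.18 Å for C5-O3 at the transition state. For reference, the finished bicycle has C6-C9 measuring 1.47 Å at the product end of the path and C5-O3 measuring 1.48 Å. A word on definitions: bond orders are Wiberg bond orders in the IAO basis and charges are IAO charges, at B3LYP-D3(BJ)/def2-SVP. By that measure C6-C9 stands at 75% of its change in bond order at the transition state, while C5-O3 stands at 36% of its change in bond order. The calculation also gives 0.27 e on C5 and -0.59 e on O3. As for the course of the path, the path has a single stage.

Next the energies, and the convention for them: what follows is electronic energy at ωB97M-V/def2-TZVP on geometries from B3LYP-D3(BJ)/def2-SVP in the gas phase wherever nothing else is named, with each barrier counted from the minimum at the reactant end of the path. The calculation gives a barrier of 83.2 kcal/mol in electronic energy above the minimum at the reactant end of the path at ωB97M-V/def2-TZVP//B3LYP-D3(BJ)/def2-SVP in the gas phase. Across the step it gives a reaction energy of 41.4 kcal/mol in electronic energy between the minima at the two ends of the path at ωB97M-V/def2-TZVP//B3LYP-D3(BJ)/def2-SVP in the gas phase.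

Now item by item. On the three-ring bond: the blind forecast of 1.86 Å for C6-C9 at the transition state came out 0.28 Å too long. On the bond to oxygen: the forecast of 2.02 Å for C5-O3 came out 0.16 Å too short. On the position of the saddle point: the blind forecast that the transition state would be late does not hold: the saddle point is central. On the height of the climb: the blind forecast of 62.0 kcal/mol for the barrier in electronic energy above the minimum at the reactant end of the path at ωB97M-V/def2-TZVP//B3LYP-D3(BJ)/def2-SVP in the gas phase came out 21.2 kcal/mol too low.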